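`C[B:9](C)[C@H:3]1[CH:4]=[CH:2][C:8](c2ccccc2)=[CH:5]1`

I start with the drawing. The ring has five carbons. C3 is the saturated one, and it carries a hydrogen and the dimethylboryl group through B9. C3 has two ring neighbours, C4 and C5. C4 is double-bonded to C2. C5 is double-bonded to C8, and C8 bears the phenyl group. C2 joins C4 to C8, and that closes the ring.

Here is the step: `C[B:9](C)[C@H:3]1[CH:4]=[CH:2][C:8](c2ccccc2)=[CH:5]1>>C[B:9](C)[C@@H:4]1[CH:3]=[CH:5][C:8](c2ccccc2)=[CH:2]1`. I read the labels across the arrow. B9-C3 breaks and B9-C4 forms. C3-C5 rises to a double bond and C2-C8 rises to a double bond. C4-C2 drops to a single bond and C8-C5 drops to a single bond. C4 is now the saturated carbon, with boron on it. That settles the bonds.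

As drawn, from left to right, this step is a [1,5]-sigmatropic shift of a boryl group around a cyclopentadiene ring.

The two sides of this step are mirror images of one molecule, which a drawing without stereo marks does not show: the step is degenerate.

I turn to what one would expect from the structures. The forecaster pictured boron bridging the C3-C4 edge. The forecaster reasoned that the empty orbital on boron would accept density from the pi system in that bridged geometry. The forecaster expected a facile shift from this. The forecaster assumed that phenyl conjugation would be neither lost nor gained along the path. For the two ends, the forecaster reasoned that the phenyl group would keep the same relative position on the diene. The forecaster concluded that reactant and product would have identical electronic energies.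

Now I want the height of the saddle point. What follows is electronic energy at ωB97M-V/def2-TZVP on geometries from B3LYP-D3(BJ)/def2-SVP in the gas phase wherever nothing else is named, with each barrier counted from the reactant at its lowest located minimum. The calculation gives a barrier of 4.1 kcal/mol in electronic energy above the reactant at its lowest located minimum at ωB97M-V/def2-TZVP//B3LYP-D3(BJ)/def2-SVP in the gas phase. The blind forecast of 12.0 kcal/mol for the barrier in electronic energy above the reactant at its lowest located minimum at ωB97M-V/def2-TZVP//B3LYP-D3(BJ)/def2-SVP in the gas phase came out 7.9 kcal/mol too high.

Next I change the method and keep the structures. Keeping the structures of the saddle point and of the minima on both sides as B3LYP-D3(BJ)/def2-SVP gave them, the barrier in electronic energy above the reactant at its lowest located minimum in the gas phase is 4.6 kcal/mol at B3LYP-D3(BJ)/def2-SVP, 3.1 kcal/mol at M06-2X/def2-TZVP, 2.7 kcal/mol at PBE0-D3(BJ)/def2-TZVP, 4.8 kcal/mol at ωB97X-D/6-311+G(d,p) and 4.1 kcal/mol at ωB97M-V/def2-TZVP. I take the shifts one at a time. In electronic energy in the gas phase, the change from B3LYP-D3(BJ)/def2-SVP to M06-2X/def2-TZVP//B3LYP-D3(BJ)/def2-SVP lowers the barrier, counted from the reactant at its lowest located minimum, by 1.5 kcal/mol. I go on to the next method. In electronic energy in the gas phase, the change from B3LYP-D3(BJ)/def2-SVP to PBE0-D3(BJ)/def2-TZVP//B3LYP-D3(BJ)/def2-SVP lowers the barrier, counted from the reactant at its lowest located minimum, by 1.9 kcal/mol. One more method remains. In electronic energy in the gas phase, the change from B3LYP-D3(BJ)/def2-SVP to ωB97X-D/6-311+G(d,p)//B3LYP-D3(BJ)/def2-SVP moves the barrier, counted from the reactant at its lowest located minimum, by 0.2 kcal/mol, which counts as about the same.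

I add the continuum models at the end. I begin with this one: going from the gas phase to a conductor-like polarizable continuum model of acetonitrile at B3LYP-D3(BJ)/def2-SVP, in electronic energy, moves the barrier, counted from the reactant at its lowest located minimum, by 0.0 kcal/mol, which counts as about the same. I try the second model of that medium: going from the gas phase to the SMD (solvation model based on density) continuum model of acetonitrile at B3LYP-D3(BJ)/def2-SVP, in electronic energy, moves the barrier, counted from the reactant at its lowest located minimum, by 0.0 kcal/mol, which counts as about the same. Then I swap the medium: going from the gas phase to a conductor-like polarizable continuum model of toluene at B3LYP-D3(BJ)/def2-SVP, in electronic energy, moves the barrier, counted from the reactant at its lowest located minimum, by 0.0 kcal/mol, which counts as about the same. I finish with its second model: going from the gas phase to the SMD (solvation model based on density) continuum model of toluene at B3LYP-D3(BJ)/def2-SVP, in electronic energy, moves the barrier, counted from the reactant at its lowest located minimum, by 0.0 kcal/mol, which counts as about the same.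

That leaves the place where the step leads. The path closes with a reaction energy in electronic energy between the minima at the two ends of the path at ωB97M-V/def2-TZVP//B3LYP-D3(BJ)/def2-SVP in the gas phase that comes to 0.1 kcal/mol. I also get a reaction energy in electronic energy between the minima at the two ends of the path at B3LYP-D3(BJ)/def2-SVP in the gas phase that comes to 0.0 kcal/mol. I note a reaction energy in electronic energy between the separate, relaxed molecules of the two sides at ωB97M-V/def2-TZVP//B3LYP-D3(BJ)/def2-SVP in the gas phase that comes to 0.0 kcal/mol. The blind forecast of 0.0 kcal/mol for the reaction energy in electronic energy between the separate, relaxed molecules of the two sides at ωB97M-V/def2-TZVP//B3LYP-D3(BJ)/def2-SVP in the gas phase came out exactly right, which counts as a hit.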